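Student: If you only have the drawn structures of `C/N=N/CC(N)=O` and `CN1OC2(N)CN12`, how high a barrier do you guess for this ring closure, and what does the calculation give?

Tutor: Let me begin with somebody who tried exactly that, seeing only the structures. The forecaster thought at once of the azo double bond adding across the carbonyl group of the amide within one molecule. You can follow this in the labelled reaction, `C/[N:4]=[N:2]/C[C:1](N)=[O:5]>>C[N:4]1[O:5][C:1]2(N)C[N:2]12`. C1-N2 forms and N4-O5 forms. A single methylene group links N2 and C1, so the product as drawn has a three-membered ring and a four-membered ring that share one edge.

From there the forecaster reasoned toward the energy. It reasoned that so small a bicyclic product, with a nitrogen-oxygen single bond in it, should lie well above the reactant. It thought that a four-centre closure of this kind would get no help from the orbitals, so the barrier was expected to be very large. The forecaster argued that the amino group on C1 should make that carbon a poor electrophile. It judged the azo nitrogens to be weak partners in either polar role, so that no forming bond would get a strong push.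

Then the geometry. The forecaster expected the short tether to keep N2 and C1 close, so that this contact should be the shorter one at the saddle point. It thought that the other contact would need the azo unit to pivot and the carbonyl group to twist, and it expected that distance to be still long. The forecaster concluded that a climb of this kind should give a saddle point that looks like the product, with a late position.

Now to the calculation, starting with the geometry. The reacting atoms C1, N2, N4 and O5 form a ring of four atoms at the transition state. For the carbon-nitrogen contact the optimised saddle point has a C1-N2 distance of 1.84 Å at the transition state. On this distance, the forecast of 1.75 Å for C1-N2 is 0.09 Å shorter than the calculated value and counts as a hit. The second contact joins the methyl-bearing nitrogen to the carbonyl oxygen, and here the structure shows an N4-O5 distance of 1.52 Å. The forecast of 1.95 Å for N4-O5 is 0.43 Å longer than the calculated value. The guess that C1-N2 would be the shorter of the two contacts at the saddle point does not hold. For scale, the end of the path has a C1-N2 distance of 1.52 Å at the product end of the path and an N4-O5 distance of 1.48 Å.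

How far have the bonds come at the saddle point? A convention is needed here: bond orders are Wiberg bond orders in the IAO basis and charges are IAO charges, at B3LYP-D3(BJ)/def2-SVP. With that settled, C1-N2 has made 62% of its change in bond order at the transition state, and N4-O5 has made 91% of its change in bond order. The analysis also says that on average the two forming bonds stand at 76% of their change in bond order. As to where the saddle point lies on the path, the blind forecast that the transition state would be late holds: this is a late transition state.

You may also ask what happens to the charges. On the carbonyl oxygen the analysis finds a charge of -0.47 e on O5 at the reactant end of the path and a charge of -0.33 e on O5 at the transition state. N2 carries a charge of -0.14 e on N2 at the reactant end of the path and a charge of -0.38 e on N2 at the transition state.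

That leaves your actual question, the energy. Another convention comes with it: the level is ωB97M-V/def2-TZVP//B3LYP-D3(BJ)/def2-SVP in the gas phase and the energies are given in electronic energy, unless something else is named; a barrier is counted from the minimum at the reactant end of the path. Between the two ends, the computed path has a reaction energy in electronic energy between the minima at the two ends of the path at ωB97M-V/def2-TZVP//B3LYP-D3(BJ)/def2-SVP in the gas phase that comes to 73.2 kcal/mol. The climb itself comes out as a barrier in electronic energy above the minimum at the reactant end of the path at ωB97M-V/def2-TZVP//B3LYP-D3(BJ)/def2-SVP in the gas phase that comes to 79.7 kcal/mol. Regarding this height, the blind forecast of 55.0 kcal/mol for the barrier in electronic energy above the minimum at the reactant end of the path at ωB97M-V/def2-TZVP//B3LYP-D3(BJ)/def2-SVP in the gas phase lies 24.7 kcal/mol under the calculated value.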